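Start with what is drawn: `O=[C:4]=[C:6](F)F.CCC[C:9]#[C:2]C(F)(F)F>>CCC[C:9]1=[C:2](C(F)(F)F)[C:6](F)(F)[C:4]1=O`. On the left, C4 carries the oxygen and is double-bonded to C6, and C6 carries two fluorines. In the alkyne, C9 bears a propyl chain and C2 bears a trifluoromethyl group. On the right, C6 is joined to C2 and C4 to C9, and these four carbons make a four-membered ring, with the carbonyl group on C4 and both fluorines on C6. Two bonds form, C6-C2 and C4-C9. C6-C4 drops to a single bond, and C9-C2, triple on the left, stands double on the right. As drawn, from left to right, this step is a [2+2] cycloaddition of a ketene with an alkyne to a cyclobutenone.

What has to be known before a barrier for this step means anything? The level that produced the structures, to begin with. The saddle point and the minima on both sides were optimised at B3LYP-D3(BJ)/def2-SVP, and every other level named below is a single point on those geometries. Two questions are open: how high is the barrier, and how much does that number depend on the level? Unless something else is named, an energy here is an electronic energy at B3LYP-D3(BJ)/def2-SVP in the gas phase and a barrier is counted from the separated molecules. The calculation finds a barrier that comes to 5.8 kcal/mol in electronic energy above the separated molecules at B3LYP-D3(BJ)/def2-SVP in the gas phase. The step as a whole carries a reaction energy that comes to -74.3 kcal/mol in electronic energy between the separate, relaxed molecules of the two sides at B3LYP-D3(BJ)/def2-SVP in the gas phase.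

What does a second basis set make of this, with the functional unchanged? Single points on those geometries bring a barrier that comes to 8.8 kcal/mol in electronic energy above the separated molecules at B3LYP-D3(BJ)/def2-TZVP//B3LYP-D3(BJ)/def2-SVP in the gas phase. For the step as a whole they bring a reaction energy that comes to -66.9 kcal/mol in electronic energy between the separate, relaxed molecules of the two sides at B3LYP-D3(BJ)/def2-TZVP//B3LYP-D3(BJ)/def2-SVP in the gas phase. Set against B3LYP-D3(BJ)/def2-SVP, B3LYP-D3(BJ)/def2-TZVP//B3LYP-D3(BJ)/def2-SVP raises the barrier, counted from the separated molecules, by 3.0 kcal/mol; both barriers are in electronic energy in the gas phase.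

And a second functional, with the basis set of the geometry kept? Single points on the same geometries yield a barrier that comes to 9.4 kcal/mol in electronic energy above the separated molecules at ωB97X-D/def2-SVP//B3LYP-D3(BJ)/def2-SVP in the gas phase. Beside it stands a reaction energy that comes to -80.6 kcal/mol in electronic energy between the separate, relaxed molecules of the two sides at ωB97X-D/def2-SVP//B3LYP-D3(BJ)/def2-SVP in the gas phase. Set against B3LYP-D3(BJ)/def2-SVP, ωB97X-D/def2-SVP//B3LYP-D3(BJ)/def2-SVP raises the barrier, counted from the separated molecules, by 3.6 kcal/mol; both barriers are in electronic energy in the gas phase.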